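In `N#Cc1cccc([C@@H:2]2[CH:1]=[CH:7][CH2:8][S@:4](=O)[O:5]2)c1>>N#Cc1cccc(/[CH:2]=[CH:1]/[CH:7]=[CH2:8])c1.O=[S:4]=[O:5]`, the one carbon substituent on the reacting atoms stands at C2: a benzene ring with a cyano group meta to the point of attachment, and C2 also bears one hydrogen. As drawn, from left to right, this step is a retro-hetero-Diels-Alder loss of sulfur dioxide from a sultine to a diene. The reactant is a six-membered ring made of C2, C1, C7, C8, S4 and O5, and as drawn it holds two stereocentres, C2 and S4. C2 is bonded to the aryl group, to C1 and to O5. C1 and C7 each bear one hydrogen and share the ring's one carbon-carbon double bond. C8 is a methylene group between C7 and S4. S4 carries a doubly bonded oxygen outside the ring and is singly bonded to O5 and to C8.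

Two bonds break in this step: C8-S4, the carbon-sulfur bond, and C2-O5, the carbon-oxygen bond. These are the two ring bonds that tie the sulfur unit to the carbon chain. C8-C7 rises to a double bond, C1-C2 rises to a double bond, and C7-C1 drops to a single bond. O5-S4 rises to a double bond. In the calculation the reacting atoms form a ring of six atoms at the saddle point, and the transition state is endo. The products are `[CH2:8]=[CH:7]/[CH:1]=[CH:2]/c1cccc(C#N)c1`, whose new double bonds place a methylene end at C8 and leave the aryl group and one hydrogen on C2, with C1-C2 drawn trans, and `O=[S:4]=[O:5]`, in which S4 bears two doubly bonded oxygens, O5 among them.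

Barriers from the reactant at its lowest located minimum, in electronic energy, in the gas phase, on geometries optimised at B3LYP-D3(BJ)/def2-SVP. Between B3LYP/def2-SVP and B3LYP-D3(BJ)/def2-SVP this step's barrier moves by 0.0 kcal/mol: from 17.1 kcal/mol to 17.1 kcal/mol. Over 78 steps of the class, computed alike, that change has a median of -0.6 kcal/mol; its middle eight tenths run from -2.1 kcal/mol to +0.3 kcal/mol: this step lies inside that span. What to allow for on a next step of this class computed alike: 1.5 kcal/mol around the barrier at B3LYP/def2-SVP with the class's median added, as in eight of ten or more of these steps. This step's own sum, 16.5 kcal/mol, misses its barrier at B3LYP-D3(BJ)/def2-SVP by 0.6 kcal/mol: within the allowance.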